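The bonds to look at in `[H]/N=C/[C:7](C)=[C:8](/[OH:1])[C:5](N)=O>>[H]/N=C/[C:7](C)([C:5](N)=O)/[C-:8]=[O+:1]/[H]` are C5-C7, which has to be made, and C8-C5, which has to be broken. This step is classed by the bonds that change in it: a carbon-carbon bond forms, a carbon-carbon bond breaks, a carbon-oxygen single bond becomes a double bond and a carbon-carbon double bond becomes a single bond; the other members are steps that start from one molecule, taken from a public data set and computed anew, that share this pattern. The sorting looks at the changing bonds and at which of them share an atom, at nothing beyond in the molecule; the members hold up to 10 non-hydrogen atoms.

The reactant is an enol, with its carbon-carbon double bond between C7 and C8. C7 carries a methyl group and the carbon of an imine whose nitrogen bears a hydrogen. C8 carries the hydroxyl oxygen O1 and C5, the carbonyl carbon of a primary amide. The amide group shifts from C8 to the neighbouring C7: C8-C5 breaks and C5-C7 forms. In the same step C8-C7 drops to a single bond and C8-O1 rises to a double bond. At the saddle point C5, C7 and C8 form a three-membered ring, with O1 outside it. The product has a quaternary C7, which bears the methyl group, the imine carbon, the amide group and C8. C8 now has two neighbours, C7 and O1, and a formal negative charge, while O1 bears its hydrogen and a formal positive charge.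

Counted from the minimum at the reactant end of the path: electronic energies, gas phase, geometries from B3LYP-D3(BJ)/def2-SVP throughout. At B3LYP-D3(BJ)/def2-SVP this step's barrier is 67.2 kcal/mol, at ωB97M-V/def2-TZVP 63.8 kcal/mol: a move by -3.4 kcal/mol. Of its class 73 steps are computed alike: for them that move has a median of -2.7 kcal/mol, and eight of ten lie between -4.4 kcal/mol and -0.3 kcal/mol: this step lies inside that span. Take the barrier at B3LYP-D3(BJ)/def2-SVP of a next step computed alike and add the median of its class; the barrier at ωB97M-V/def2-TZVP should lie within 2.4 kcal/mol of that: it held in eight of ten or more of these steps. With nothing added this step's barriers at B3LYP-D3(BJ)/def2-SVP and at ωB97M-V/def2-TZVP lie 3.4 kcal/mol apart; the class's median added gives a sum of 64.5 kcal/mol, 0.7 kcal/mol away: within the allowance. This step is itself among the 73 steps counted.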